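In the alkene `FC(F)(F)[CH:6]=[CH2:3]` the trifluoromethyl group sits on C6, and C3 is a bare methylene end. In the partner `Fc1ccc([C:8](=[O:2])[O:4][OH:10])cc1` the hydrogen H10 sits on the outer peroxide oxygen O10; O10 is joined to O4, O4 to the carbon C8, and C8 carries the carbonyl oxygen O2 and a para-fluorophenyl ring. As drawn, the full step is `FC(F)(F)[CH:6]=[CH2:3].Fc1ccc([C:8](=[O:2])[O:4][OH:10])cc1>>FC(F)(F)[C@H:6]1[CH2:3][O:10]1.Fc1ccc([C:8]([OH:2])=[O:4])cc1`. As drawn, from left to right, this step is an epoxidation of an alkene by a peracid (the Prilezhaev reaction). Reading across the two sides, C3-O10, C6-O10 and H10-O2 form, while O10-H10 and O10-O4 break.

From these structures the forecaster reasoned that the trifluoromethyl group would drain electron density from the double bond. Attack by an electrophilic oxygen on so depleted an alkene should then meet a barrier well above that of an ordinary alkene. The forecaster expected the attack to be unsymmetrical and to favour the terminal carbon C3, so that C3-O10 would form ahead of the proton shift to O2. The forecaster judged that a poor alkene would give a somewhat later transition state, and it concluded that the transition state would be central. The forecaster pictured one transition state with oxygen transfer first and the proton relay then. It concluded that such a path would count as two stages.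

Now to the calculation. Bond orders are Wiberg bond orders in the IAO basis. Energies are given in electronic energy at B3LYP-D3(BJ)/def2-SVP in the gas phase and a barrier is counted from the complex of the two partners, unless something else is named.

Where along the path does the transition state lie? The transition state is reached at 50% of the stretch of the path in which the bonds change. For the bonds around O10, the point at 50% of the stretch of the path in which the bonds change has an electronic energy at B3LYP-D3(BJ)/def2-SVP in the gas phase of 25.4 kcal/mol above the complex of the two partners, with 2.10 Å for C3-O10 (bond order 0.33), 1.91 Å for C6-O10 (0.39), 1.50 Å for H10-O2 (0.21), 1.04 Å for O10-H10 (0.65), 1.85 Å for O10-O4 (0.50). The blind forecast that the attack would favour the terminal carbon C3 does not hold: at this point C6-O10 is further formed than C3-O10. Concerning the place of this point, the blind forecast that the transition state would be central does not hold: at the transition state the several forming and breaking bonds stand, on average, at 33% of their change in bond order; under 40% counts as early and over 60% as late, so it is early; the per cent of the stretch measures something else, the place on the way.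

How high is this saddle point? The calculation gives a barrier that comes to 34.1 kcal/mol above the complex of the two partners, in electronic energy at ωB97M-V/def2-TZVP//B3LYP-D3(BJ)/def2-SVP in the gas phase. The path's own profile has a barrier that comes to 25.4 kcal/mol above the complex of the two partners, in electronic energy at B3LYP-D3(BJ)/def2-SVP in the gas phase. The blind forecast of 21.0 kcal/mol for the barrier in electronic energy above the complex of the two partners at B3LYP-D3(BJ)/def2-SVP in the gas phase was 4.4 kcal/mol too low.

Do the bonds change together or one after the other? Along the path O10-O4 changes before H10-O2. For the two bonds at H10, along the path H10-O2 and O10-H10 change together. The carbon side comes next, with C6-O10 as the bond to ask about: along the path C6-O10 changes before H10-O2. As for the sequence at C3, the blind forecast that C3-O10 would change before H10-O2 along the path has the numbers leaning in its favour: the bond orders at the transition state put C3-O10 ahead, though not by enough on every measure for a firm call. The forecast that the path would run in two stages does not hold: the path has a single stage.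

The atom to look at next is H10, with its bonds to O10 and O2. The point at 97% of the stretch of the path in which the bonds change has an electronic energy at B3LYP-D3(BJ)/def2-SVP in the gas phase of 15.4 kcal/mol below the complex of the two partners, with 1.74 Å for C3-O10 (bond order 0.82), 1.53 Å for C6-O10 (0.88), 1.00 Å for H10-O2 (0.70), 1.59 Å for O10-H10 (0.15), 2.21 Å for O10-O4 (0.05). The point at 97% of that stretch is not the path's end: its energy stands 39.3 kcal/mol above the minimum at the product end of the path. Across the whole step stands a reaction energy that comes to -54.7 kcal/mol between the minima at the two ends of the path, in electronic energy at B3LYP-D3(BJ)/def2-SVP in the gas phase.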